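`C[C:9]([CH3:5])=[C:3](C)[N-:1][N+:8]#[C:4]c1cccc(F)c1`

At one reacting atom, the nitrile carbon C4, sits a phenyl ring with a fluorine meta to the point of attachment; the other, C5, is the carbon of a methyl group and bears H5, and that methyl group stands on C9 beside a second methyl group. The reaction as drawn is `C[C:9]([CH3:5])=[C:3](C)[N-:1][N+:8]#[C:4]c1cccc(F)c1>>C[C:9](=[CH2:5])/[C:3](C)=[N:1]\[N:8]=[CH:4]\c1cccc(F)c1`. The step drawn here, read from left to right, is a [1,6] shift of hydrogen from a methyl group, cis to the dipole on the far carbon of the vinyl group, to the nitrile carbon of an N-vinyl nitrile imine, giving an azine. This shift is one of two rival steps of this nitrile imine, and this calculation does not show it to beat the other, ring closure to a 4H-pyrazole. The reactant, `C[C:9]([CH3:5])=[C:3](C)[N-:1][N+:8]#[C:4]c1cccc(F)c1`, is one neutral molecule that carries two formal charges, minus on N1 and plus on N8, and it holds a triple bond between N8 and C4 and a double bond between C9 and C3. The product, `[CH2:5]=[C:9](C)/[C:3](C)=[N:1]\[N:8]=[CH:4]\c1cccc(F)c1`, is one neutral molecule as well, an azine built from the same atoms and with a formal charge on none of them. The chain from C5 to C4 has six atoms, its two ends included: C5, C9, C3, N1, N8 and C4. On the product side C4-H5 is new, and C5-H5 is gone. C5-C9 rises to a double bond, and C9-C3 drops to a single bond. C3-N1 rises to a double bond, and N8-C4 drops to a double bond. C5 ends with two hydrogens as a methylene end, and C4, bare of hydrogen in the reactant, ends with H5 beside the fluorinated ring. The geometries, the harmonic frequencies and the energies all come from one level, B3LYP-D3(BJ)/def2-SVP in the gas phase; the two reaction energies told here are taken between the reactant and the product, each at its lowest located minimum, as the product side's energy less the reactant side's; the class is one in which one molecule becomes another. For this step the calculation gives a reaction energy of -21.6 kcal/mol in electronic energy and of -20.7 kcal/mol with zero-point energy: its correction is +0.9 kcal/mol. Every vibration keeps some energy even at absolute zero, its zero-point energy, and the correction is the change of that energy; the number of molecules stays the same, so no free motion is traded for vibration: the correction comes from vibrations that have grown stiffer or softer. Leaving the class aside and counting all 17,607 computed steps in which one molecule becomes another, none larger than 26 non-hydrogen atoms, the corrections centre on a median of 0.0 kcal/mol, with four in five between -0.9 kcal/mol and +1.9 kcal/mol; where no class is known, the rule by the count of molecules adds nothing to the electronic reaction energy; keep a margin of 1.9 kcal/mol. Within the class, over 99 counted steps, the correction has its median at +0.7 kcal/mol; +0.3 kcal/mol to +1.0 kcal/mol holds four of five; this step's own correction lies inside that range. On a further step of the class the estimate of the reaction energy with zero-point energy is its electronic reaction energy plus 0.7 kcal/mol, with a margin of 0.4 kcal/mol (how far that range reaches from its median: at least four in five of the counted steps stay within that margin); the margins told here describe the correction's spread, not the reaction energy's accuracy; this class's margin exceeds half of its median correction (0.4 kcal/mol against 0.7 kcal/mol): four in five counted steps are corrected the same way, by anything from +0.3 kcal/mol to +1.0 kcal/mol, so the class's rule gives the sign rather than the amount. Worked on this step, the rule by the count of molecules keeps -21.6 kcal/mol; the calculation has -20.7 kcal/mol; the two lie 0.9 kcal/mol apart, inside the count's margin of 1.9 kcal/mol. Worked with the class's median, -21.6 kcal/mol plus 0.7 kcal/mol comes to -20.9 kcal/mol, which lies 0.2 kcal/mol from the computed -20.7 kcal/mol, inside the class's margin of 0.4 kcal/mol; on this step the class's rule is the closer of the two. With the geometries unchanged, a better level, ωB97M-V/def2-TZVP, gives this step an electronic reaction energy of -30.0 kcal/mol.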